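`CC(C)(C)[C:6]1=[CH:1][CH2:2][CH2:3]1>>CC(C)(C)[C:6]([CH:1]=[CH2:2])=[CH2:3]`

`CO[C:6]1=[CH:1][CH2:2][CH2:3]1>>CO[C:6]([CH:1]=[CH2:2])=[CH2:3]`

One class holds both reactions shown: taken from left to right as drawn, either one is an electrocyclic ring opening of a cyclobutene.

The tert-butyl member and the methoxy member have the same core on the left-hand side: a four-membered carbon ring made of C6, C1, C2 and C3. The right-hand side of each is an open-chain diene, with the ring gone. C2-C3 breaks, and that is the one bond lost. C2-C1 and C6-C3, single on the left-hand side, are double bonds on the right-hand side, while C1-C6, double on the left-hand side, is single on the right-hand side. For a synthetic chemist, the next thing to look at is the one group that is changed: a tert-butyl group in one member, and in the other a methoxy group, joined through its oxygen. On both sides that group sits on C6, directly on an atom whose bonds change, and C6 is bonded to C3, one end of the bond that breaks.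

Either member's reaction energy is a difference between the reactant and the product, each at its lowest located minimum: right-hand side less left-hand side; which member has the lower, that is the more negative, reaction energy is said only for differences above 1.0 kcal/mol; the structures of reactants and products were optimised once, at B3LYP-D3(BJ)/def2-SVP, and their harmonic frequencies come from that level too; only the kind of energy changes; level and medium stay B3LYP-D3(BJ)/def2-SVP and the gas phase; in the zero-point-corrected energy each molecule's electronic energy is raised by the zero-point energy of its harmonic vibrations.

In electronic energy the tert-butyl member shows a reaction energy of -4.6 kcal/mol, the methoxy member one of -9.1 kcal/mol: a difference of 4.5 kcal/mol, and the methoxy member lies lower.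

In the zero-point-corrected energy the reaction energy of the tert-butyl member is -5.2 kcal/mol and that of the methoxy member -9.9 kcal/mol, so that the methoxy member lies 4.7 kcal/mol lower.

Run the methoxy member's reaction forwards and the tert-butyl member's backwards, on paper: the energy of that exchange is the methoxy member's reaction energy less the tert-butyl member's.

As the kind of energy changes, the tert-butyl member's reaction energy shifts by -0.6 kcal/mol, the methoxy member's by -0.8 kcal/mol; the difference between the two changes by 0.2 kcal/mol, from -4.5 kcal/mol to -4.7 kcal/mol.

From 120 reactions of this class 177 pairs were formed and counted: the median sizes are 0.8 kcal/mol for the shift of a reaction energy and 0.2 kcal/mol for the change of a difference; in eight pairs out of ten the change stays at 0.3 kcal/mol or less; of 114 pairs with a lower member in electronic energy, that member is still the lower in the zero-point-corrected energy in 111, the other one in none, and the call is too close in 3; this pair is part of that count.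

On a further pair from this class, take the difference as it stands in electronic energy and use that value in the zero-point-corrected energy: eight pairs out of ten stay within 0.3 kcal/mol; of the 114 ranked pairs the ranking survives in 111; single reaction energies are shifted at least twice as much, 0.8 kcal/mol against 0.2 kcal/mol in the median; agreement between the two settings is counted; the accuracy of the harmonic treatment is a separate matter.

Carried over unchanged, this pair's difference would be off by 0.2 kcal/mol, within the 0.3 kcal/mol allowed; in electronic energy as in the zero-point-corrected energy, the lower reaction energy belongs to the methoxy member.

How often such an estimate holds was counted on some computed cases of the class; for further cases it may hold less often.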